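On the azide side of `Fc1ccc([N:5]=[N+:3]=[N-:4])cc1.O=C1OC[CH:9]=[CH:6]1>>O=C1OC[C@H:9]2[N:5](c3ccc(F)cc3)[N:3]=[N:4][C@@H:6]12`, N5 is the nitrogen that carries the para-fluorophenyl ring, N3 is the central nitrogen with the formal positive charge, and N4 is the terminal nitrogen with the formal negative charge. N4 bears no substituent, and fluorine stands on the aryl ring para to N5. On the other side stands a lactone whose five-membered ring holds one oxygen, a methylene group, C9, C6 and a carbonyl carbon. C6 is bonded to the carbonyl carbon, and C9 is bonded to the methylene group, whose other neighbour is the ring oxygen. C6 and C9 each bear one hydrogen and are joined by the ring's double bond. As drawn, from left to right, this step is a 1,3-dipolar cycloaddition of an azide to an alkene. A comparison of the two sides of the drawing names the bonds at stake. N5-C9 forms and N4-C6 forms. N5-N3 drops to a single bond, and C9-C6 drops to a single bond. The new ring holds N5, N3, N4, C6 and C9, five atoms, and it shares C9-C6 with the lactone ring. The nitrogen with the aryl ring thus ends on the carbon next to the methylene group, and the terminal nitrogen ends on the carbon next to the carbonyl group.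

The account now follows the path from the reactant end. Here the level is B3LYP-D3(BJ)/def2-SVP in the gas phase, energies are told in electronic energy and a barrier is measured from the complex of the two partners, save where something else is named. By bond order is meant the Wiberg bond order in the IAO basis. The distances to watch are N5-C9 and N4-C6. 1% of the way along the stretch of the path in which the bonds change, the electronic energy at B3LYP-D3(BJ)/def2-SVP in the gas phase lies 10.4 kcal/mol above the complex of the two partners; N5-C9 measures 2.52 Å (bond order 0.06), N4-C6 measures 2.64 Å (0.04). Where does the transition state lie? The transition state lies at 47% of the stretch of the path in which the bonds change. How high does that saddle point stand? The calculation finds a barrier of 21.9 kcal/mol at B3LYP-D3(BJ)/def2-SVP in the gas phase, in electronic energy, above the complex of the two partners. Beside it stands a barrier of 25.3 kcal/mol at ωB97M-V/def2-TZVP//B3LYP-D3(BJ)/def2-SVP in the gas phase, in electronic energy, above the complex of the two partners. How far have the two forming bonds come there? At the transition state the two forming bonds stand, on average, at 38% of their change in bond order; under 40% counts as early and over 60% as late, so it is early; the per cent of the stretch measures something else, the place on the way. Which has come further, N5-C9 or N4-C6? At the transition state, N5-C9 and N4-C6 are about equally far along. And along the path, do N5-C9 and N4-C6 change together or one after the other? Along the path N5-C9 and N4-C6 change together. The path runs in one stage. N5-C9 and N4-C6 are the bonds to read next. 51% of the way along the stretch of the path in which the bonds change, the electronic energy at B3LYP-D3(BJ)/def2-SVP in the gas phase lies 21.8 kcal/mol above the complex of the two partners; N5-C9 measures 2.03 Å (bond order 0.42), N4-C6 measures 2.08 Å (0.42). At 51% of that stretch the path is not yet at its end: the energy there lies 35.4 kcal/mol above the minimum at the product end of the path. The step has a reaction energy of -13.6 kcal/mol at B3LYP-D3(BJ)/def2-SVP in the gas phase, in electronic energy, between the minima at the two ends of the path.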